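The forecaster had the drawn structures of both molecules and the list of bonds that change, and it had no number from the calculation. The reaction as drawn is `CC(C)[C:3]([C:1](C)=[O:5])=[C:9]=[O:2].C1C[C:10](=[O:6])C1>>CC(C)[C:3]1=[C:1](C)[O:5][C:10]2(CCC2)[O:6][C:9]1=[O:2]`. The step drawn here, read from left to right, is a [4+2] cycloaddition of an alpha-oxoketene with a carbonyl compound to a 1,3-dioxin-4-one. Partner A is `C[C:1](=[O:5])[C:3](=[C:9]=[O:2])C(C)C`, which bears C1, O2, C3, O5 and C9, and partner B is `[O:6]=[C:10]1CCC1`, which bears O6 and C10.

Reading the drawing comes first. In partner A the acetyl carbon C1 and the ketene carbon C9 are both bonded to C3, and C3 also bears the isopropyl group. O5 is the acetyl oxygen on C1, and O2 is the ketene oxygen on C9. Partner B is a four-membered ring ketone with O6 on C10. Two bonds form, O5-C10 and C9-O6. C1-C3 rises to a double bond, while O5-C1, C3-C9 and C10-O6 each drop to a single bond. The product carries a six-membered ring that shares one carbon with the four-membered ring.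

The forecaster reasoned that the central ketene carbon C9 should be very electrophilic. It expected O6 to lean in toward C9 as the main event. The forecaster judged O5 a weaker nucleophile and expected its closure onto C10 to lag well behind. The four-membered ring should make C10 more electrophilic and should help the barrier. The isopropyl group on C3 and the methyl group on C1 should make the approach harder, and the ketene should pay for giving up its cumulated bonds. From that balance it guessed a figure for the barrier above the complex. It guessed a length for each new bond, with C9-O6 well along and O5-C10 still long. The forecaster concluded that one bond far along and one barely begun would make the transition state central.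

Unless something else is named, an energy here is an electronic energy at ωB97M-V/def2-TZVP on geometries from B3LYP-D3(BJ)/def2-SVP in the gas phase, and a barrier is counted from the complex of the two partners. What does it cost to bring the two molecules into their shape at the saddle point? Getting partner A into shape takes 18.8 kcal/mol of electronic energy to distort partner A into its transition-state shape at B3LYP-D3(BJ)/def2-SVP in the gas phase. Partner B asks for 2.1 kcal/mol of electronic energy to distort partner B into its transition-state shape at B3LYP-D3(BJ)/def2-SVP in the gas phase. The two reshaped molecules then meet with an electronic interaction energy of -18.0 kcal/mol between the two distorted partners at the transition state at B3LYP-D3(BJ)/def2-SVP in the gas phase. The 18.8 kcal/mol of electronic energy to distort partner A, the 2.1 kcal/mol of electronic energy to distort partner B and the electronic interaction energy of -18.0 kcal/mol between them add up to the barrier of 2.9 kcal/mol in electronic energy above the separated molecules at B3LYP-D3(BJ)/def2-SVP in the gas phase. The main figure for this step is a barrier in electronic energy above the complex of the two partners at ωB97M-V/def2-TZVP//B3LYP-D3(BJ)/def2-SVP in the gas phase that comes to 13.1 kcal/mol. The blind forecast of 17.0 kcal/mol for the barrier in electronic energy above the complex of the two partners at ωB97M-V/def2-TZVP//B3LYP-D3(BJ)/def2-SVP in the gas phase lies 3.9 kcal/mol over the calculated value. The whole step comes to a -23.0 kcal/mol reaction energy in electronic energy between the minima at the two ends of the path at ωB97M-V/def2-TZVP//B3LYP-D3(BJ)/def2-SVP in the gas phase.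

Now the saddle point itself, which has a single imaginary frequency of 146i cm-1. O5-C10 makes up 46% of the stretching of the two forming bonds in the imaginary mode, and C9-O6 makes up 54% of the stretching of the two forming bonds in the imaginary mode. On the acetyl side the optimised structure has an O5-C10 distance of 2.26 Å at the transition state. The forecast of 2.35 Å for O5-C10 is 0.09 Å longer than the calculated value and counts as a hit. On the ketene side the structure has a C9-O6 distance of 1.99 Å. The forecast of 1.80 Å for C9-O6 is 0.19 Å shorter than the calculated value. At the other end of the path the ring has an O5-C10 distance of 1.42 Å at the product end of the path and a C9-O6 distance of 1.38 Å.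

How far have the bonds come? Bond orders are Wiberg bond orders in the IAO basis and charges are IAO charges, at B3LYP-D3(BJ)/def2-SVP. Back at the saddle point, the new bonds show an O5-C10 bond order of 0.12 at the transition state and a C9-O6 bond order of 0.27. The chain in partner A shows a C1-C3 bond order of 1.18, an O5-C1 bond order of 1.64 and a C3-C9 bond order of 1.44. The carbonyl of partner B shows a C10-O6 bond order of 1.68. O5-C10 has covered 13% of the way to its product bond order, and C9-O6 has covered 27% of the way to its product bond order. The two forming bonds have made 20% of their change in bond order on average. The blind forecast that the transition state would be central does not hold: the saddle point is early.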